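`C/[N:8]=[N+:5](\C)[N-:7]C(=O)C(F)F.CS[C:6]#[CH:3]`

What has to be made and what has to be broken between the labelled atoms N8, N5, N7, C6 and C3 in `C/[N:8]=[N+:5](\C)[N-:7]C(=O)C(F)F.CS[C:6]#[CH:3]>>CS[C:6]1=[CH:3][N:7](C(=O)C(F)F)[N:5](C)[N:8]1C`?

As drawn, from left to right, this step is a 1,3-dipolar cycloaddition of an azimine to an alkyne.

Two bonds form, N8-C6 and N7-C3. Neither side of the drawing shows a bond between two atoms lost outright. N8-N5 drops to a single bond, and C6-C3 drops to a double bond.

What are the two molecules on the left? The first is an open chain of three nitrogens. N8 carries a methyl group and is doubly bonded to N5. N5 carries a second methyl group and the formal positive charge. N7 carries the formal negative charge and a difluoroacetyl group, attached through its carbonyl carbon. The second molecule is a terminal alkyne: C6 bears a methylthio group through sulfur, and C3 bears one hydrogen.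

What stands on the right? It is one neutral molecule with a ring of five atoms, three nitrogens and two carbons. Each of the three nitrogens has three single bonds, and no atom carries a formal charge.

Which end meets which? N8, the methyl-bearing end of the chain, meets C6, the carbon with sulfur on it. N7, the acylated end, meets C3, the carbon with the hydrogen.

The energies are electronic, in the gas phase; the geometries come from B3LYP-D3(BJ)/def2-SVP and stay the same at both levels; reaction energies are differences between the separate, relaxed molecules of the two sides.

At B3LYP-D3(BJ)/def2-SVP this step's reaction energy is -68.2 kcal/mol; at B3LYP-D3(BJ)/def2-TZVP it is -56.4 kcal/mol; the shift is +11.8 kcal/mol.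

Within the class, over 413 counted steps, the median shift is +9.5 kcal/mol, with eight of ten between +7.8 kcal/mol and +11.4 kcal/mol; this step, one of those counted, lies over that span.

As to a further step of the class, add 9.5 kcal/mol to its reaction energy at B3LYP-D3(BJ)/def2-SVP to estimate the one at B3LYP-D3(BJ)/def2-TZVP, allowing 1.9 kcal/mol, as far as that span reaches from the median; that margin is on the change of level alone.

Applied to this step, the rule turns -68.2 kcal/mol into -58.7 kcal/mol (plus 9.5 kcal/mol), against -56.4 kcal/mol at B3LYP-D3(BJ)/def2-TZVP, 2.3 kcal/mol away, outside the margin.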